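On seeing the structures, the forecaster thought of the ring carbon that carries the chlorine. The reaction as drawn is `c1([c:2]([Cl:4])nccc1)-c1nc(sc1)-c1c(sc(/C(N)=N\[H])c1)SC.[n-:1]1cccc1>>c1c[n:1](cc1)-[c:2]1c(-c2nc(sc2)-c2cc(sc2SC)/C(N)=N\[H])cccn1.[Cl-:4]`. The step is an attack of an anion at a halogen-bearing aromatic carbon. The substrate holds a six-membered ring with one nitrogen; that ring is joined to a thiazole ring, and the thiazole ring is joined to a thiophene ring, which bears an amidine group and a methylthio group. The pyrrolide is a five-membered ring with a formal negative charge on its nitrogen. Two bonds change: C2-N1 forms, and C2-Cl4 breaks.

The forecaster reasoned that the ring nitrogen beside C2 could take up the negative charge of the attack, so C2 should be the activated site. The forecaster judged the ring only modestly activated, since it saw one such nitrogen and no nitro-type group. The forecaster thought pyrrolide a fairly weak nucleophile, because its charge would be spread over its ring. The forecaster concluded that the transition state should be fairly late. The forecaster expected C2-N1 to be largely formed and C2-Cl4 to be clearly stretched. The forecaster reasoned that the anion should first bind to the amidine hydrogens or to ring hydrogens, and that this binding would be partly lost at C2. The forecaster concluded that a poor nucleophile and this lost binding should both add to the barrier.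

The origin of both geometries and energies is the neural network potential OrbMol v2. The zero is the complex of both partners, with gas-phase electronic energy. Attack of N1 on C2 has a barrier that comes to 12.5 kcal/mol. The blind forecast of 21.0 kcal/mol for the barrier ended up 8.5 kcal/mol too high. The step as a whole has a reaction energy that comes to -35.6 kcal/mol between the two end minima, where the products lie together as one complex. The start is one located arrangement of the partners, in one conformer, which need not be the lowest.

The geometry of the saddle point comes next. GFN2-xTB provided charges and Wiberg bond orders. The optimised structure has C2-N1 with a bond order of 0.38 in the transition structure and C2-Cl4 with a bond order of 0.88. Turning to the lengths, the calculation returns C2-N1 at 1.42 Å at the end of the path, beside a C2-N1 separation of 2.02 Å at the transition state. The forecast of 1.80 Å for C2-N1 came out 0.22 Å too short. The other changing bond appears with C2-Cl4 measuring 1.74 Å at the start of the path, beside a C2-Cl4 distance of 1.80 Å at the saddle point. The forecast of 2.10 Å for C2-Cl4 turned out 0.30 Å too long. The potential approximates ωB97M-V/def2-TZVPD. The energy of the saddle point was lowered by three tenths of a kcal/mol, to agree with DFT on related steps.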